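`C[CH:2](C)[S:8][S@@:1](c1ccncc1)=[O:3]`

C2 carries two methyl groups and H2, and it is joined to S8. S8 is bound to S1, and S1 bears O3 and a pyridine ring. The reaction as drawn is `C[CH:2](C)[S:8][S@@:1](c1ccncc1)=[O:3]>>C[C:2](C)=[S:8].c1cc([S:1][OH:3])ccn1`. The step drawn here, read from left to right, is a syn elimination of a thiosulfinate over five centres, giving a thiocarbonyl compound and a sulfenic acid. The H2-O3 bond forms, the H2-C2 and S8-S1 bonds break, S1-O3 drops to a single bond, and C2-S8 rises to a double bond.

What can a chemist make of that without a computer? The forecaster reasoned that S8-S1 is a weak bond and that stretching it should cost little. The forecaster thought that the two methyl groups on C2 would weaken H2-C2 and that they would support the new double bond. It expected the ring on S1 to make O3 a poorer acceptor of H2 and to weaken S8-S1 as well, and it judged that the two effects would roughly cancel. From all this the forecaster expected a barrier held down by these features. It reasoned that the step trades H2-C2 and S8-S1 for H2-O3 and a weak pi bond between C2 and S8. It thought that the strength of H2-O3 would fail to make up for that weak pi bond. The forecaster assumed that the sulfenic acid and the thiocarbonyl product would recombine readily, and it concluded that the forward fragmentation should be uphill.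

Now for the energies. For all that comes next, the level is ωB97M-V/def2-TZVP//B3LYP-D3(BJ)/def2-SVP in the gas phase, the energies are given in electronic energy and a barrier is counted from the reactant at its lowest located minimum, unless something else is named. The calculation places the saddle point at a 29.3 kcal/mol barrier above the reactant at its lowest located minimum, in electronic energy at ωB97M-V/def2-TZVP//B3LYP-D3(BJ)/def2-SVP in the gas phase. Concerning the height of this climb, the blind forecast of 28.0 kcal/mol for the barrier in electronic energy above the reactant at its lowest located minimum at ωB97M-V/def2-TZVP//B3LYP-D3(BJ)/def2-SVP in the gas phase turned out 1.3 kcal/mol too low, which counts as a hit.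

The same saddle point can be quoted in other kinds of energy. Next comes a 25.5 kcal/mol barrier above the reactant at its lowest located minimum, in electronic energy with zero-point energy at ωB97M-V/def2-TZVP//B3LYP-D3(BJ)/def2-SVP in the gas phase. The enthalpy of activation is the heat content of the saddle point minus that of the reactant, with zero-point and thermal motion counted in. That kind of energy yields a 25.3 kcal/mol barrier above the reactant at its lowest located minimum, in enthalpy at ωB97M-V/def2-TZVP//B3LYP-D3(BJ)/def2-SVP in the gas phase. The following entry is a 25.8 kcal/mol barrier above the reactant at its lowest located minimum, in free energy (harmonic, 1 atm) at ωB97M-V/def2-TZVP//B3LYP-D3(BJ)/def2-SVP in the gas phase. A different treatment of the low modes leaves a 25.6 kcal/mol barrier above the reactant at its lowest located minimum, in free energy (low modes after Grimme, 1 atm) at ωB97M-V/def2-TZVP//B3LYP-D3(BJ)/def2-SVP in the gas phase. A change of standard state gives a 25.6 kcal/mol barrier above the reactant at its lowest located minimum, in free energy (low modes after Grimme, 1 M) at ωB97M-V/def2-TZVP//B3LYP-D3(BJ)/def2-SVP in the gas phase. Its harmonic counterpart is a 25.8 kcal/mol barrier above the reactant at its lowest located minimum, in free energy (harmonic, 1 M) at ωB97M-V/def2-TZVP//B3LYP-D3(BJ)/def2-SVP in the gas phase.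

Then there is the question of where the count starts. The minimum at the reactant end of the path is a starting point of its own, and from there the calculation has a 29.3 kcal/mol barrier above the minimum at the reactant end of the path, in electronic energy at ωB97M-V/def2-TZVP//B3LYP-D3(BJ)/def2-SVP in the gas phase.

Last comes where the step leads. The path closes with a reaction energy of 5.2 kcal/mol between the minima at the two ends of the path, in electronic energy at ωB97M-V/def2-TZVP//B3LYP-D3(BJ)/def2-SVP in the gas phase. The geometry method shows a reaction energy of -4.2 kcal/mol between the minima at the two ends of the path, in electronic energy at B3LYP-D3(BJ)/def2-SVP in the gas phase. The two products show a reaction energy of 14.6 kcal/mol between the separate, relaxed molecules of the two sides, in electronic energy at ωB97M-V/def2-TZVP//B3LYP-D3(BJ)/def2-SVP in the gas phase. The blind forecast of 13.0 kcal/mol for the reaction energy in electronic energy between the separate, relaxed molecules of the two sides at ωB97M-V/def2-TZVP//B3LYP-D3(BJ)/def2-SVP in the gas phase turned out 1.6 kcal/mol too low, which counts as a hit.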